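Dear colleague, before we plan around this catalyst I want one figure from you: how high is the barrier on this nickel step? Here it is as drawn: `[Ni:2](<-[P:3](C)(C)c1ccccc1)([Cl:6])[C@H:1]([CH2:4]c1ccc([N+](=O)[O-])cc1C(Nc1sc2c(c(ccc2)OC)n1)=O)C(=O)OC>>[NiH:2]<-1(<-[P:3](C)(C)c2ccccc2)(<-[CH:1](C(=O)OC)=[CH:4]1c1ccc([N+](=O)[O-])cc1C(=O)Nc1nc2c(OC)cccc2s1)[Cl:6]`. The origin of both geometries and energies is OrbMol v2 (a neural network potential). Take the organic chain first. Ni2 holds C1, and C1 carries a methyl ester and is bonded to C4. C4 carries a benzene ring, and that ring bears a nitro group and an amide. The amide nitrogen leads to a benzothiazole with a methoxy group on its benzene part. The step is the loss of a beta hydrogen from a nickel alkyl to the metal. What else sits on the metal? In the starting complex Ni2 bears dimethylphenylphosphine and chloride. Which atoms move? By the drawing, Ni2-H4 forms while C4-H4 breaks; C4 joins Ni2 as part of the bound alkene. The nitro group, the amide and the benzothiazole appear in both drawings unchanged, and the ester stays on C1.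

The drawing leaves several things open. Does anything besides C1 touch the metal at the start? The drawing omits it, but at the start H4 and C4 are already held by Ni2, an agostic contact. Which atoms stand opposite each other on the metal? At the start C1 stands across Ni2 from P3, at the end the former H4 from Cl6; forms with the ligands rearranged were not computed. How do the ester and the aryl ring sit on the alkene at the end? At the end the two groups on the bound alkene stand on one side of the double bond. And which spin state do we take for nickel here? All three points were computed with paired spins, as a singlet.

Now the shape at the three points, with the travelling hydrogen first. In the first minimum Ni2-H4 is 1.66 Å, at the transition state 1.44 Å, in the second minimum 1.44 Å. C4-H4 is 1.19 Å in the first minimum, and in the first minimum the angle C4-H4-Ni2 measures 96°. No length is given for C4-H4 at the saddle, where the method is less sure. The carbons come next. Ni2-C4 is 2.14 Å in the first minimum, and Ni2-C1 passes from 1.91 Å in the first minimum to 2.02 Å in the transition state. At the saddle point C1-C4 stands at 1.40 Å; it is 1.49 Å in the first minimum and 1.37 Å in the second minimum. Then the two ligands. Ni2-P3 is 2.23 Å in the first minimum, 2.16 Å at the saddle and 2.13 Å in the second minimum. Ni2-Cl6 stands at 2.21 Å in the transition structure, against 2.16 Å in the first minimum and 2.22 Å in the second minimum.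

Now the energies. OrbMol v2 approximates ωB97M-V/def2-TZVPD; a small network taught at this level on similar steps corrected the electronic energies. Zero-point energy is left out of the electronic energies, and a hydrogen moves in this step. Barriers count from the first minimum, in gas-phase electronic energy. The path forward passes through a saddle point 5.5 kcal/mol above the start. The barrier rests on a single starting conformer. The step ends 4.4 kcal/mol above its start. One barrier of the step, forward or back, is near the error of the method. The reverse barrier stays below one kcal/mol once zero-point energy is added.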